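Start with the drawn structures. The formyl member is `CO[C:8](=O)[CH-:2][N+:3](C)(C)[CH2:9]/[CH:6]=[CH:7]/C=O` and the methyl member is `CO[C:8](=O)[CH-:2][N+:3](C)(C)[CH2:9]/[CH:6]=[CH:7]/C`. In both, C2 bears the negative charge and the ester group, and it is bonded to N3, the positive nitrogen with two methyl groups. N3 also holds C9, a methylene that leads on to the double bond between C6 and C7. The two members differ at one place only: C7 carries the formyl group in one and a methyl group in the other. C7 gains a bond in this step, and the change sits right on that reacting atom. The step for the formyl member is drawn as `CO[C:8](=O)[CH-:2][N+:3](C)(C)[CH2:9]/[CH:6]=[CH:7]/C=O>>CO[C:8](=O)[C@@H:2]([N:3](C)C)[C@@H:7](C=O)[CH:6]=[CH2:9]`, and the methyl member runs the same way. C7-C2 forms and C9-N3 breaks. C6-C9 rises to a double bond and C7-C6 drops to a single bond.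

From these structures the forecaster reasoned that C2 would behave as the nucleophilic end and C7 as the electrophilic end. It reasoned that the group on C7 should control how willing that carbon would be to accept electron density from C2. The formyl group should leave the double bond short of electrons, and the forecaster mistakenly took it to make C7 the carbon a carbanion would add to, though the group in fact activates the β carbon, C6, towards such addition. A methyl group on C7 was thought to donate weakly and to deactivate that carbon mildly. The forecaster argued that carbonyl activation should be a strong effect and an alkyl group a mild one. The forecaster expected the formyl member to have the lower barrier, and it expected a clear gap between the two members.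

The level is ωB97M-V/def2-TZVP//B3LYP-D3(BJ)/def2-SVP in the gas phase, the energies are given in electronic energy and a barrier is counted from the minimum at the reactant end of the path, unless something else is named. The blind forecast that the formyl member would have the lower barrier holds: the barrier in electronic energy above the minimum at the reactant end of the path at ωB97M-V/def2-TZVP//B3LYP-D3(BJ)/def2-SVP in the gas phase for the methyl member, 12.4 kcal/mol, is higher than that for the formyl member, 8.9 kcal/mol. Now the size of the gap. The blind forecast of 4.0 kcal/mol for the gap by which the formyl member would lie below the other, both barriers taken in electronic energy above the minimum at the reactant end of the path at ωB97M-V/def2-TZVP//B3LYP-D3(BJ)/def2-SVP in the gas phase, came out 0.5 kcal/mol too large, which counts as a hit. Back to the one change on C7: the barrier in electronic energy above the minimum at the reactant end of the path at ωB97M-V/def2-TZVP//B3LYP-D3(BJ)/def2-SVP in the gas phase of the methyl member lies 3.5 kcal/mol above that of the formyl member.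

Now each transition state in turn. The group that differs sits on C7. The next bond to ask about is C7-C2, the one that forms at that carbon. In the calculation, C7-C2 at the transition state of the methyl member, 2.85 Å, is shorter than that bond at the transition state of the formyl member, 2.97 Å. The bond orders are of Wiberg's kind, in the IAO basis, at B3LYP-D3(BJ)/def2-SVP. On that scale, the share of its change in bond order that C7-C2 has made at the transition state of the formyl member, 8%, and that at the transition state of the methyl member, 11%, are about the same.

Then comes C9-N3, the bond that breaks at the other end of the three-carbon chain. In the optimised structures, C9-N3 at the transition state of the methyl member, 1.95 Å, is longer than that bond at the transition state of the formyl member, 1.88 Å. Turning to bond order for this bond too, the share of its change in bond order that C9-N3 has made at the transition state of the formyl member, 35%, is smaller than that at the transition state of the methyl member, 42%. Setting the two bonds side by side inside each member, C9-N3 is further along than C7-C2 at the transition state of the formyl member, and at the transition state of the methyl member, C9-N3 is further along than C7-C2. As for the place on the path, the transition state is early in both members. As for where the step ends, the reaction energy in electronic energy between the minima at the two ends of the path at ωB97M-V/def2-TZVP//B3LYP-D3(BJ)/def2-SVP in the gas phase for the formyl member, -36.7 kcal/mol, is lower than that for the methyl member, -34.6 kcal/mol.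

Does the C9-N3 distance at the transition state go along with the barrier in this pair?

In this pair the lower barrier in electronic energy above the minimum at the reactant end of the path at ωB97M-V/def2-TZVP//B3LYP-D3(BJ)/def2-SVP in the gas phase goes with the shorter C9-N3 distance at the transition state.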